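`[BH3-:7][NH3+:3].COC[C:1](c1ccncc1)=[O:9]>>[BH2:7][NH2:3].COC[C@@H:1](c1ccncc1)[OH:9]`

`[BH3-:7][NH3+:3].COC[C:1](c1ccc(Br)cc1)=[O:9]>>[BH2:7][NH2:3].COC[C@H:1](c1ccc(Br)cc1)[OH:9]`

Taken from left to right as drawn, the one reaction is a transfer of two hydrogens from an amine borane to a carbonyl group and so is the other.

The single change between the two structures lies on C1: the 4-pyridyl member has a 4-pyridyl group there, and the 4-bromophenyl member has a 4-bromophenyl group. On the left-hand side of each reaction stand the amine borane, with H7 on B7 and H3 on N3, and a ketone in which C1 carries the carbonyl oxygen O9, a methoxymethyl group and the changed group. On the right-hand side stand an aminoborane, with two hydrogens each on B7 and N3, and a secondary alcohol. For both members, H7-C1 forms and H3-O9 forms; B7-H7 breaks and H3-N3 breaks; and C1-O9 drops to a single bond. The changed group is a six-membered ring, bonded through a ring carbon directly to C1, an atom whose bonds change. It sits there on both sides: on the carbonyl carbon at the left, on the alcohol carbon at the right. The two groups part at the ring position opposite that ring carbon, four bonds from C1: the 4-pyridyl member has a ring nitrogen at this position, and the 4-bromophenyl member has a ring carbon bearing bromine.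

Two reaction energies within 1.0 kcal/mol of each other are too close to call; otherwise the more negative one is named as the lower; what is compared throughout is the electronic reaction energy at B3LYP-D3(BJ)/def2-SVP; the four numbers rest on the structures optimised in the gas phase; right-hand side less left-hand side, taken between the separate, relaxed molecules of the two sides: that is either member's reaction energy.

The 4-pyridyl member has a reaction energy of -21.5 kcal/mol in the gas phase, the 4-bromophenyl member one of -19.5 kcal/mol; the difference comes to 2.0 kcal/mol, and the lower value belongs to the 4-pyridyl member.

In a conductor-like polarizable continuum model of toluene, -15.6 kcal/mol is computed as the reaction energy of the 4-pyridyl member, -13.5 kcal/mol as that of the 4-bromophenyl member; the two differ by 2.1 kcal/mol, with the 4-pyridyl member the lower.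

The 4-bromophenyl member's reaction energy less the 4-pyridyl member's equals the energy of an exchange on paper, in which the 4-bromophenyl member's reaction runs forwards and the 4-pyridyl member's backwards.

On going from the gas phase to the conductor-like model of toluene the reaction energy of the 4-pyridyl member shifts by +5.9 kcal/mol, the one of the 4-bromophenyl member by +6.0 kcal/mol; that takes the difference from +2.0 kcal/mol to +2.1 kcal/mol: a change of 0.1 kcal/mol.

In this class, where 271 pairs of 249 reactions are counted, signs aside, the median is 5.8 kcal/mol for a reaction energy's shift and 0.4 kcal/mol for a difference's change, and 0.7 kcal/mol bounds the change in eight pairs out of ten; a lower member can be named in the gas phase in 198 pairs: in the conductor-like model of toluene the same member is lower in 190, the other in none, and the call is too close in 8; that count includes this pair.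

Looking ahead to the next pair of this class, no correction is applied: the difference in the gas phase is taken over in the conductor-like model of toluene, and eight times out of ten that misses by 0.7 kcal/mol or less; the ranking is kept in 190 of 198 ranked pairs; the 0.4 kcal/mol of a difference compares with 5.8 kcal/mol for a reaction energy on its own: at least double; the counts compare one setting with the other and give no verdict on the continuum model.

For this pair the rule is off by 0.1 kcal/mol, a miss within the 0.7 kcal/mol that covers eight pairs in ten; the 4-pyridyl member stays the lower member, in the gas phase and in the conductor-like model of toluene.

How often such an estimate holds was counted on some computed cases of the class; for further cases it may hold less often.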